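`CC[S@@:2]([CH2:9][CH3:3])=[N:4]C(=O)c1ccccc1Cl`

S2 carries two ethyl groups and a double bond to N4, and N4 carries a benzoyl group with a chlorine on the ring carbon next to the carbonyl. C9 is the methylene carbon of one ethyl group, and C3 is its methyl end, which bears H3. Drawn with its labels, the step is `CC[S@@:2]([CH2:9][CH3:3])=[N:4]C(=O)c1ccccc1Cl>>[CH2:3]=[CH2:9].CC[S:2][NH:4]C(=O)c1ccccc1Cl`.

The step drawn here, read from left to right, is a syn elimination of a sulfilimine over five centres, the nitrogen taking the beta hydrogen, giving an alkene and a sulfenamide.

Which bonds change? H3-N4 forms, H3-C3 breaks and C9-S2 breaks, while C3-C9 rises to a double bond and S2-N4 drops to a single bond.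

What could be foreseen from these structures alone? The forecaster reasoned that N4 would act as an internal base and remove H3 from C3. It thought the carbonyl on N4 would make that proton transfer somewhat harder. The forecaster judged that the plain ethyl group would offer no extra acidity at C3. For the balance of the step, the forecaster reasoned that the charge-separated ylide bond would relax into a neutral sulfenamide. It expected the reaction energy to lie downhill.

How high is the saddle point? The setting, unless another is named: electronic energy, ωB97M-V/def2-TZVP//B3LYP-D3(BJ)/def2-SVP, the gas phase, with a barrier measured from the reactant at its lowest located minimum. The calculation arrives at a barrier of 35.4 kcal/mol at ωB97M-V/def2-TZVP//B3LYP-D3(BJ)/def2-SVP in the gas phase, in electronic energy, above the reactant at its lowest located minimum. The blind forecast of 26.0 kcal/mol for the barrier in electronic energy above the reactant at its lowest located minimum at ωB97M-V/def2-TZVP//B3LYP-D3(BJ)/def2-SVP in the gas phase came out 9.4 kcal/mol too low.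

What happens to that figure when the nuclei are allowed their vibrations? With the zero-point term comes a barrier of 31.6 kcal/mol at ωB97M-V/def2-TZVP//B3LYP-D3(BJ)/def2-SVP in the gas phase, in electronic energy with zero-point energy, above the reactant at its lowest located minimum.

The enthalpy of activation is the enthalpy difference between the saddle point and the reactant, which adds the zero-point and thermal energies to the electronic energy. For this step the calculation has a barrier of 31.4 kcal/mol at ωB97M-V/def2-TZVP//B3LYP-D3(BJ)/def2-SVP in the gas phase, in enthalpy, above the reactant at its lowest located minimum.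

Free energy is the next question. The harmonic treatment yields a barrier of 32.7 kcal/mol at ωB97M-V/def2-TZVP//B3LYP-D3(BJ)/def2-SVP in the gas phase, in free energy (harmonic, 1 atm), above the reactant at its lowest located minimum. Treating the low modes after Grimme yields a barrier of 32.2 kcal/mol at ωB97M-V/def2-TZVP//B3LYP-D3(BJ)/def2-SVP in the gas phase, in free energy (low modes after Grimme, 1 atm), above the reactant at its lowest located minimum. The other standard state brings a barrier of 32.7 kcal/mol at ωB97M-V/def2-TZVP//B3LYP-D3(BJ)/def2-SVP in the gas phase, in free energy (harmonic, 1 M), above the reactant at its lowest located minimum and a barrier of 32.2 kcal/mol at ωB97M-V/def2-TZVP//B3LYP-D3(BJ)/def2-SVP in the gas phase, in free energy (low modes after Grimme, 1 M), above the reactant at its lowest located minimum.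

What do other methods make of the same structures? On the geometries optimised at B3LYP-D3(BJ)/def2-SVP, the saddle point's and those of the minima on both sides, the barrier in electronic energy above the reactant at its lowest located minimum in the gas phase comes to 24.5 kcal/mol at B3LYP-D3(BJ)/def2-SVP, 28.7 kcal/mol at B3LYP-D3(BJ)/6-31G(d), 29.1 kcal/mol at B3LYP-D3(BJ)/def2-TZVP, 33.8 kcal/mol at ωB97X-D/def2-TZVP and 35.4 kcal/mol at ωB97M-V/def2-TZVP. Taking the shifts one at a time, in electronic energy in the gas phase, the change from B3LYP-D3(BJ)/def2-SVP to B3LYP-D3(BJ)/6-31G(d)//B3LYP-D3(BJ)/def2-SVP raises the barrier, counted from the reactant at its lowest located minimum, by 4.2 kcal/mol. Next, in electronic energy in the gas phase, the change from B3LYP-D3(BJ)/def2-SVP to B3LYP-D3(BJ)/def2-TZVP//B3LYP-D3(BJ)/def2-SVP raises the barrier, counted from the reactant at its lowest located minimum, by 4.6 kcal/mol. Then, in electronic energy in the gas phase, the change from B3LYP-D3(BJ)/def2-SVP to ωB97X-D/def2-TZVP//B3LYP-D3(BJ)/def2-SVP raises the barrier, counted from the reactant at its lowest located minimum, by 9.3 kcal/mol.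

Where does the step lead? The path ends with a reaction energy of -2.4 kcal/mol at ωB97M-V/def2-TZVP//B3LYP-D3(BJ)/def2-SVP in the gas phase, in electronic energy, between the minima at the two ends of the path. It also has a reaction energy of -8.4 kcal/mol at B3LYP-D3(BJ)/def2-SVP in the gas phase, in electronic energy, between the minima at the two ends of the path. The step further has a reaction energy of 3.5 kcal/mol at ωB97M-V/def2-TZVP//B3LYP-D3(BJ)/def2-SVP in the gas phase, in electronic energy, between the separate, relaxed molecules of the two sides. The blind forecast of -6.0 kcal/mol for the reaction energy in electronic energy between the separate, relaxed molecules of the two sides at ωB97M-V/def2-TZVP//B3LYP-D3(BJ)/def2-SVP in the gas phase came out 9.5 kcal/mol too low.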